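In `Br[C:2](=[CH2:8])[CH:5]=[O:3].CCO[CH:7]=[CH2:1]>>CCO[C@@H:7]1[CH2:8][C:2](Br)=[CH:5][O:3][CH2:1]1` the bonds to be made are C8-C7 and O3-C1. Two bonds form, and none is lost outright: every pair of atoms bonded in the reactants stays bonded in the product.

What happens to the double bonds of the reactants? `[CH2:8]=[C:2](Br)[CH:5]=[O:3]` carries C8-C2 and C5-O3 as double bonds, joined through the single bond C2-C5. `[CH2:1]=[CH:7]OCC` carries C7-C1 as its one double bond. C8-C2 drops to a single bond, C5-O3 drops to a single bond, and C7-C1 drops to a single bond. C2-C5 rises to a double bond, the one double bond in the new ring.

Which atoms end up next to which? C8, the methylene end of the aldehyde, bonds to C7, the alkene carbon that bears the ethoxy group. O3, the aldehyde oxygen, bonds to C1, the methylene end of the ether. Read around the ring of `CCO[C@H:7]1[CH2:1][O:3][CH:5]=[C:2](Br)[CH2:8]1`, the atoms run C7, C8, C2, C5, O3, C1 and back to C7, six ring atoms.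

Where do the substituents stand in the product? The bromine stays on C2, now a ring alkene carbon, and C5 keeps its hydrogen and stays bonded to the ring oxygen. The ethoxy group stays on C7, now a saturated carbon with four different neighbours and the one stereocentre of the ring. C8 stands between C7 and C2, and C1 stands between C7 and O3.

How many steps does this take? A single step links the complex of the two reactants to the product through one transition state, whose reacting atoms form a ring of six atoms, in the endo arrangement.

Energies are electronic, at B3LYP-D3(BJ)/def2-SVP; the barrier is counted from the complex of the two partners; each number in a solvent rests on single points at the gas-phase geometries and is set against the gas phase; 0.5 kcal/mol or less counts as about the same. The calculation gives a barrier of 26.5 kcal/mol in the gas phase.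

The conductor-like model lowers the barrier by 0.8 kcal/mol in acetonitrile and lowers it by 0.4 kcal/mol in toluene: the second counts as about the same as in the gas phase. SMD lowers the barrier by 1.1 kcal/mol in acetonitrile and lowers it by 0.6 kcal/mol in toluene. For each solvent the two continuum models, the conductor-like one and SMD, give barriers within 0.5 kcal/mol of each other.

The charges are IAO charges. The labelled atoms are, as drawn, C8, C2, C5 and O3 of the aldehyde and C7 and C1 of the ether; at them C8-C7 and O3-C1 form, C2-C5 rises to a double bond, and C8-C2, C5-O3 and C7-C1 each drop to a single bond. Signs aside, the labelled atoms bear 0.26 e less charge at the transition state than at the reactant end of the path. Of every 100 steps computed alike whose labelled atoms bear over 0.10 e less charge, signs aside, at the transition state, acetonitrile in the conductor-like model lowers the barrier in 31, leaves it about the same in 36 and raises it in 33: this step is one of the 31 with the lower barrier; in SMD acetonitrile lowers this step's barrier.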